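Which bonds have to change to take these two molecules to this product: `O=[C:3]=[CH:9]F.C[C:6]1=[CH:2]C1>>C[C@:6]12C[C@H:2]1[C@H:9](F)[C:3]2=O`?

As drawn, from left to right, this step is a [2+2] cycloaddition of a ketene with an alkene to a cyclobutanone.

Two bonds have to form, C9-C2 and C3-C6. Two drawn double bonds have to give way as well: C9-C3 drops to a single bond, and C6-C2 drops to a single bond. Neither of those two is lost, since each pair of atoms stays joined.

Now take the molecules one at a time. The ketene is `O=[C:3]=[CH:9]F`. C3 is its central carbon, doubly bonded to oxygen on one side and to C9 on the other. C9 is the end carbon and bears one hydrogen and one fluorine. The alkene is `C[C:6]1=[CH:2]C1`, a three-membered ring of carbon atoms with its double bond, C6-C2, inside the ring. C6 bears a methyl group, C2 bears one hydrogen, and the third ring atom, a methylene carbon, is joined to both of them.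

So each molecule brings one double bond to the step: C9-C3 from the ketene, C6-C2 from the alkene. The carbon-oxygen double bond at C3 stands on both sides of the arrow. The labels fix the pairing of the ends: the fluorine-bearing C9 joins the hydrogen-bearing C2, and the central carbon C3 joins the methyl-bearing C6.

What is new in `C[C@:6]12C[C@H:2]1[C@H:9](F)[C:3]2=O` is a four-membered ring of C3, C9, C2 and C6, which shares the C6-C2 bond with the three-membered ring. C3 is now a ketone carbon, and C9 keeps its fluorine and hydrogen. The drawing of the product marks a defined configuration at C6, C2 and C9.

Counted from the separated molecules; in this class two molecules meet at the saddle point; all at B3LYP-D3(BJ)/def2-SVP in the gas phase, the geometries and harmonic frequencies too. The energy that vibrations keep at absolute zero, the zero-point energy, differs between starting point and saddle point: that difference is added. In electronic energy 2.9 kcal/mol, with zero-point energy 4.3 kcal/mol: this reaction's correction comes to +1.4 kcal/mol. Four in five of 86 counted reactions of the class show a correction from +0.9 kcal/mol to +1.9 kcal/mol, median +1.4 kcal/mol. A margin of 0.5 kcal/mol around the electronic barrier plus 1.4 kcal/mol took in at least four in five of these reactions: keep it for a further reaction. 2.9 kcal/mol plus 1.4 kcal/mol makes 4.3 kcal/mol; computed: 4.3 kcal/mol; the gap, 0.0 kcal/mol, lies inside the margin.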